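Notes on this step, to reread later. The forecaster had the structures, the bonds that change, the level and the medium. What it lacked was every number of the calculation: any energy, any distance, any bond order, any charge. The reaction as drawn: `CC/[CH:1]=[N+:7](/C)[CH2-:4].CS[C:8]#[C:6]C>>CC[C@@H:1]1[N:7](C)[CH2:4][C:6](C)=[C:8]1SC`. As drawn, from left to right, this step is a 1,3-dipolar cycloaddition of an azomethine ylide to an alkyne. Partner A is `[CH2-:4]/[N+:7](C)=[CH:1]\CC`, which bears C1, C4 and N7, and partner B is `C[C:6]#[C:8]SC`, which bears C6 and C8.

First, the labels. C1 carries an ethyl group and one hydrogen, C4 is a methylene end with the formal negative charge, and N7, with its methyl group, stands between them with the formal positive charge. In the alkyne, C8 carries the methylthio group and C6 carries a methyl group. Two new bonds form, C1-C8 and C4-C6, and they close a five-membered ring of C1, N7, C4, C6 and C8. C1-N7 drops to a single bond, and the triple bond between C8 and C6 is drawn as a double bond in the product. In that product C4 is a ring methylene joined to N7 and C6, and C1 is a stereocentre bearing the ethyl group.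

The forecaster judged the ylide unstabilized, since it found neither a carbonyl nor an aryl group on C1 or C4. A strong, high-lying nucleophilic dipole of that kind should react with a low barrier. The forecaster reasoned that the sulfur would donate into the triple bond and, mistakenly, that this would leave C6 as the electrophilic carbon, whereas such donation makes C6 the nucleophilic one. On the forecaster's premise, the exposed methylene end C4 should then reach C6 at the shorter of the two forming distances. The forecaster expected C1-C8 to be the longer one, with the ethyl group on C1 facing the methylthio group on C8. The forecaster expected a strongly exothermic step from so reactive a ylide, and it reasoned that the transition state should come early. Both forming bonds would then still be long, and the alkyne would stay close to linear.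

Now the saddle point. The optimised structure has a single imaginary frequency of 247i cm-1. At the methylene end the geometry shows a C4-C6 distance of 2.46 Å at the transition state. The forecast of 2.20 Å for C4-C6 proved 0.26 Å too short. On the ethyl side the same structure has a C1-C8 distance of 2.58 Å. The forecast of 2.48 Å for C1-C8 proved 0.10 Å too short, which counts as a hit. For scale, the closed ring has a C4-C6 distance of 1.50 Å at the product end of the path and a C1-C8 distance of 1.52 Å.

How far have the bonds come? By bond order is meant the Wiberg bond order in the IAO basis, by charge the IAO charge, at B3LYP-D3(BJ)/def2-SVP. The two new bonds show C4-C6 with a bond order of 0.22 at the transition state and C1-C8 with a bond order of 0.16. The bonds already present in the partners show C8-C6 with a bond order of 2.49, C1-N7 with a bond order of 1.36 and C4-N7 with a bond order of 1.32. C4-C6 has made 20% of its change in bond order, and C1-C8 has made 15% of its change in bond order. The two forming bonds have made 18% of their change in bond order on average, with a synchronicity of 0.87 at the transition state. At the transition state, C4-C6 and C1-C8 are about equally far along. Along the path the bonds change in one stage. The blind forecast that the transition state would be early holds: this is an early transition state.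

Charge next. Partner A has given up 0.18 e of charge at the transition state, and partner B has taken up 0.18 e of charge at the transition state. The methylene end pairs -0.40 e on C4 at the reactant end of the path with -0.32 e on C4 at the transition state. The alkyne carbon facing it pairs -0.05 e on C6 at the reactant end of the path with -0.09 e on C6 at the transition state. For the frontier orbitals, the calculation has the HOMO of partner A at -4.1 eV at B3LYP-D3(BJ)/def2-SVP and the LUMO of partner B at 0.2 eV at B3LYP-D3(BJ)/def2-SVP. The gap from the HOMO of partner B to the LUMO of partner A at B3LYP-D3(BJ)/def2-SVP, 5.8 eV, is larger than the gap from the HOMO of partner A to the LUMO of partner B at B3LYP-D3(BJ)/def2-SVP, 4.3 eV.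

Energies close these notes. Unless the sentence names something else, read every energy as electronic energy at ωB97M-V/def2-TZVP on geometries from B3LYP-D3(BJ)/def2-SVP in the gas phase and every barrier as measured from the complex of the two partners. For the step as a whole the calculation gives a -80.1 kcal/mol reaction energy in electronic energy between the minima at the two ends of the path at ωB97M-V/def2-TZVP//B3LYP-D3(BJ)/def2-SVP in the gas phase. The climb to the transition state comes out as a 4.5 kcal/mol barrier in electronic energy above the complex of the two partners at ωB97M-V/def2-TZVP//B3LYP-D3(BJ)/def2-SVP in the gas phase. The blind forecast of 11.0 kcal/mol for the barrier in electronic energy above the complex of the two partners at ωB97M-V/def2-TZVP//B3LYP-D3(BJ)/def2-SVP in the gas phase proved 6.5 kcal/mol too high.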